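How much does the barrier of this ring closure depend on the kind of calculation, and what can I allow for on a next step like it?

Start with the drawing, `C/[CH:6]=[N:1]/[C:5](O)=[CH2:9]>>C[CH:6]1[N:1]=[C:5](O)[CH2:9]1`: the hydroxyl group and the methylene end C9 sit on C5, a methyl group and one hydrogen sit on C6, and N1 bears no hydrogen and links C5 to C6. The bonds that change in this step: a carbon-carbon bond forms, a carbon-nitrogen single bond becomes a double bond, a carbon-carbon double bond becomes a single bond and a carbon-nitrogen double bond becomes a single bond; the members of its class, steps that start from one molecule, drawn from a public data set and recomputed here, share this pattern. Of a structure only the changing bonds, and which of them have an atom in common, decide on membership; 10 non-hydrogen atoms is the largest member's size.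

Now the molecules themselves. The reactant `[CH2:9]=[C:5](O)/[N:1]=[CH:6]/C` is an open chain of four reacting atoms, C9, C5, N1 and C6, with a double bond at each end of it: C5-C9 on one side, C6-N1 on the other, and the single bond C5-N1 between them. The two chain ends, C9 and C6, are the atoms that meet, and C6-C9 forms. C5-C9 drops to a single bond, C5-N1 rises to a double bond, and C6-N1 drops to a single bond. At the saddle point the reacting atoms form a ring of four atoms. The product `C[CH:6]1[CH2:9][C:5](O)=[N:1]1` is a four-membered ring with one nitrogen: C9 is a ring methylene bound to both C5 and C6, and the hydroxyl-bearing C5 is doubly bound to N1.

Counted from the minimum at the reactant end of the path: electronic energies, gas phase, geometries from B3LYP-D3(BJ)/def2-SVP throughout. This step's barrier reads 34.3 kcal/mol at B3LYP-D3(BJ)/def2-SVP and 33.6 kcal/mol at ωB97M-V/def2-TZVP, a move by -0.7 kcal/mol. That move has a median of -0.8 kcal/mol in its class (289 steps computed alike) and runs from -3.4 kcal/mol to +0.7 kcal/mol in eight of ten: this step lies inside that span. The class moves by -0.8 kcal/mol in the median, by less than its allowance; on a single step the median may help or not; for a next step of this class computed alike, add the class's median to its barrier at B3LYP-D3(BJ)/def2-SVP and allow 2.6 kcal/mol either way for the barrier at ωB97M-V/def2-TZVP: it held in eight of ten or more of these steps. For this step the sum of 34.3 kcal/mol and the median is 33.5 kcal/mol; the barrier at ωB97M-V/def2-TZVP is 33.6 kcal/mol, 0.1 kcal/mol away, within the allowance; without the median the distance is 0.7 kcal/mol. This step is itself among the 289 steps counted.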